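I start with the groups. In `CC[CH:3]=[N+:6]=[N-:4]`, C3 carries an ethyl group and one hydrogen, and it is bound to N6, with N4 at the open end of the chain. In `CC(=O)OC[C:1]#[C:9]C`, C1 carries a methylene group linked through oxygen to the ester group, and C9 carries a methyl group. The right side is `CC[C@H:3]1[N:6]=[N:4][C:9](C)=[C:1]1COC(C)=O`.

I read the atoms across the arrow. C3 is now bound to C1, and N4 is now bound to C9. So two bonds form: C3-C1 and N4-C9. C3-N6 drops to a single bond. C1-C9 drops to a double bond. The product holds a ring of five atoms, with the ethyl group on C3 and the methyl group on C9. The step drawn here, read from left to right, is a 1,3-dipolar cycloaddition of a diazo compound to an alkyne.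

I take the saddle point and the minima on both sides as optimised at B3LYP-D3(BJ)/def2-SVP. At the saddle point the reacting atoms form a ring of five atoms. Every other level here is a single point on those structures. Two questions stay open. How high is the barrier? How far does that number differ from level to level?

What follows is electronic energy at B3LYP-D3(BJ)/def2-SVP in the gas phase, with each barrier counted from the separated molecules, wherever nothing else is named. I begin with the level of the structures, where the calculation gives a barrier of 9.0 kcal/mol in electronic energy above the separated molecules at B3LYP-D3(BJ)/def2-SVP in the gas phase. For the two ends of the step I have a -59.0 kcal/mol reaction energy in electronic energy between the separate, relaxed molecules of the two sides at B3LYP-D3(BJ)/def2-SVP in the gas phase.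

Now I change the basis set alone. What does the barrier come to? I get a barrier of 12.5 kcal/mol in electronic energy above the separated molecules at B3LYP-D3(BJ)/def2-TZVP//B3LYP-D3(BJ)/def2-SVP in the gas phase. Set against B3LYP-D3(BJ)/def2-SVP, B3LYP-D3(BJ)/def2-TZVP//B3LYP-D3(BJ)/def2-SVP raises the barrier, counted from the separated molecules, by 3.5 kcal/mol; both barriers are in electronic energy in the gas phase. For the two ends I now have a -53.0 kcal/mol reaction energy in electronic energy between the separate, relaxed molecules of the two sides at B3LYP-D3(BJ)/def2-TZVP//B3LYP-D3(BJ)/def2-SVP in the gas phase.

Next I go back to the basis set I began with and change the functional. What comes out this time? The saddle point now gives a barrier of 12.1 kcal/mol in electronic energy above the separated molecules at ωB97X-D/def2-SVP//B3LYP-D3(BJ)/def2-SVP in the gas phase. Set against B3LYP-D3(BJ)/def2-SVP, ωB97X-D/def2-SVP//B3LYP-D3(BJ)/def2-SVP raises the barrier, counted from the separated molecules, by 3.1 kcal/mol; both barriers are in electronic energy in the gas phase. The two ends give a -65.2 kcal/mol reaction energy in electronic energy between the separate, relaxed molecules of the two sides at ωB97X-D/def2-SVP//B3LYP-D3(BJ)/def2-SVP in the gas phase.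

One pairing remains, with the functional and the basis set both changed. I write down a barrier of 15.6 kcal/mol in electronic energy above the separated molecules at ωB97X-D/def2-TZVP//B3LYP-D3(BJ)/def2-SVP in the gas phase. Set against B3LYP-D3(BJ)/def2-SVP, ωB97X-D/def2-TZVP//B3LYP-D3(BJ)/def2-SVP raises the barrier, counted from the separated molecules, by 6.6 kcal/mol; both barriers are in electronic energy in the gas phase. The two ends close the list with a -59.6 kcal/mol reaction energy in electronic energy between the separate, relaxed molecules of the two sides at ωB97X-D/def2-TZVP//B3LYP-D3(BJ)/def2-SVP in the gas phase.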